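In the reactant `C[N:6](C)[CH2:7][C@H:3](C)[O:5]N` two neighbouring carbons carry the groups that matter. C3 is a methine carbon bearing a methyl group and the oxygen O5, which in turn carries an amino group. C7 is a methylene carbon bearing N6, the nitrogen of a dimethylamino group. In the product `C[N:6](C)[C@H:3](C)[CH2:7][O:5]N` the two heteroatoms have changed places.

Which bonds does that take? C3-N6 forms and C7-O5 forms, while C3-O5 breaks and C7-N6 breaks. The reacting atoms C3, C7, N6 and O5 make up a ring of four atoms at the transition state.

What would one expect from the structures alone? The forecaster reasoned that the lone pair on N6 would attack C3 and push O5 out. It reasoned that this would leave N6 bridging the two carbons, with negative charge expected on O5. The freed oxygen should then attack C7 and open the bridge there. The forecaster concluded that C3-N6 would change before C7-N6, and that the path would run in two stages through one transition state. The forecaster thought that separating charge with nothing around to stabilise it would be costly, so it expected a high barrier. The forecaster pictured the transition state as central, at a place where the new bond to nitrogen should be largely built and the old one should still be essentially intact.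

Two conventions are needed for following the path. On the energies, what follows is electronic energy at B3LYP-D3(BJ)/def2-SVP in the gas phase wherever nothing else is named, with each barrier counted from the minimum at the reactant end of the path. On the bonds, bond orders are Wiberg bond orders in the IAO basis.

Where do the four atoms stand near the reactant end? The thing to look at is the oxygen on C3 and the distance from N6 to that same carbon: at 3% of the stretch of the path in which the bonds change the electronic energy at B3LYP-D3(BJ)/def2-SVP in the gas phase is 29.6 kcal/mol above the minimum at the reactant end of the path, with C3-N6 at 2.29 Å (bond order 0.05), C7-O5 at 2.40 Å (0.01), C3-O5 at 1.75 Å (0.76), C7-N6 at 1.44 Å (0.98).

How high is the top of the path? The climb comes out as a barrier of 83.2 kcal/mol in electronic energy above the minimum at the reactant end of the path at B3LYP-D3(BJ)/def2-SVP in the gas phase. Single points on the same geometries give a barrier of 83.7 kcal/mol in electronic energy above the minimum at the reactant end of the path at ωB97M-V/def2-TZVP//B3LYP-D3(BJ)/def2-SVP in the gas phase. The blind forecast of 40.0 kcal/mol for the barrier in electronic energy above the minimum at the reactant end of the path at B3LYP-D3(BJ)/def2-SVP in the gas phase came out 43.2 kcal/mol too low.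

Where on the path does that top lie? The transition state comes at 56% of the stretch of the path in which the bonds change. As to its position, the blind forecast that the transition state would be central holds: judged by how far the bond changes have come, the transition state is central.

What does the molecule look like past the top? Here the pair to watch is at C7, where nitrogen is to leave and oxygen is to arrive: at 74% of the stretch of the path in which the bonds change the electronic energy at B3LYP-D3(BJ)/def2-SVP in the gas phase is 69.7 kcal/mol above the minimum at the reactant end of the path, with C3-N6 at 1.58 Å (bond order 0.84), C7-O5 at 1.98 Å (0.50), C3-O5 at 2.49 Å (0.02), C7-N6 at 1.87 Å (0.36).

Do the bonds change one after the other? For the two bonds of the oxygen, along the path C7-O5 lags behind C3-O5. For the two bonds that break, along the path C7-N6 lags behind C3-O5. Between the two bonds that form, along the path C3-N6 changes before C7-O5.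

Now the two bonds of the nitrogen. The blind forecast that C3-N6 would change before C7-N6 along the path has the numbers leaning in its favour: they put C3-N6 ahead, though not by enough on every measure for a firm call.

That leaves the shape of the path as a whole: the forecast that the path would run in two stages does not hold: along the path the bonds change in one stage.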